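Notes to self on the cycloaddition of `FC(F)(F)/[CH:5]=[CH:2]/[CH:4]=[CH2:6]` with `C[C:1]([N+](=O)[O-])=[CH2:7]`. Start with the bonds. In every variant the diene carbons are C5, C2, C4 and C6, and the alkene carbons are C1 and C7. C4-C2 rises to a double bond. C6-C4 drops to a single bond, and C2-C5 drops to a single bond too. The alkene bond between C1 and C7 ends up single in the product. What differs is how the ends are paired. On the two ortho paths, C6-C7 forms and C5-C1 forms. That puts C5, which bears the trifluoromethyl group, next to C1, which bears the methyl and the nitro group. On the two meta paths, C6-C1 forms and C5-C7 forms. There the methylene carbon C7 lies between C5 and C1 in the product ring.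

Each pairing comes in an endo and an exo version, which gives four paths from the same two molecules. The endo ortho product is `C[C@@:1]1([N+](=O)[O-])[CH2:7][CH2:6][CH:4]=[CH:2][C@@H:5]1C(F)(F)F` and the endo meta product is `C[C@:1]1([N+](=O)[O-])[CH2:6][CH:4]=[CH:2][C@@H:5](C(F)(F)F)[CH2:7]1`. The exo ortho product is `C[C@:1]1([N+](=O)[O-])[CH2:7][CH2:6][CH:4]=[CH:2][C@@H:5]1C(F)(F)F` and the exo meta product is `C[C@@:1]1([N+](=O)[O-])[CH2:6][CH:4]=[CH:2][C@@H:5](C(F)(F)F)[CH2:7]1`. Within one pairing, endo and exo products differ only in the configuration at C1. The reacting atoms form a ring of six atoms at every transition state.

Questions to keep open. How far have the new bonds come at each saddle point? Which of the two new bonds has come further? How high is each barrier, and how far apart are the four? Does the reaction energy go along with the barrier?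

Bookkeeping before any bond orders: charges are IAO charges and bond orders are Wiberg bond orders in the IAO basis, at B3LYP-D3(BJ)/def2-SVP. As for the position on the path, the transition state is early in all four paths. For endo ortho, the two forming bonds have made 35% of their change in bond order on average at the transition state of the endo ortho path, and at the transition state of the endo ortho path, C6-C7 is further along than C5-C1. For endo meta, the two forming bonds have made 33% of their change in bond order on average at the transition state of the endo meta path, and at the transition state of the endo meta path, C6-C1 is less advanced than C5-C7. For exo ortho, the two forming bonds have made 35% of their change in bond order on average at the transition state of the exo ortho path, and C6-C7 is further along than C5-C1 at the transition state of the exo ortho path. For exo meta, the two forming bonds have made 33% of their change in bond order on average at the transition state of the exo meta path. How evenly do the bonds change across the four? The computed values run in rising order of the synchronicity at the transition state: the endo ortho path, 0.63; the exo ortho path, 0.70; the endo meta path, 0.77, and the exo meta path, 0.77, about the same.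

A look at the charges on the substituted alkene carbon. The endo ortho saddle point has a charge of 0.05 e on C1 at the transition state of the endo ortho path, and the endo meta one has a charge of 0.04 e on C1 at the transition state of the endo meta path.

Now the energies, with the convention stated once: unless something else is named, an energy here is an electronic energy at ωB97M-V/def2-TZVP on geometries from B3LYP-D3(BJ)/def2-SVP in the gas phase, and a barrier is counted from the separated molecules. Endo ortho has a barrier of 19.7 kcal/mol in electronic energy above the separated molecules at ωB97M-V/def2-TZVP//B3LYP-D3(BJ)/def2-SVP in the gas phase on the endo ortho path. Endo meta comes to a barrier of 17.8 kcal/mol in electronic energy above the separated molecules at ωB97M-V/def2-TZVP//B3LYP-D3(BJ)/def2-SVP in the gas phase on the endo meta path. Exo ortho shows a barrier of 19.1 kcal/mol in electronic energy above the separated molecules at ωB97M-V/def2-TZVP//B3LYP-D3(BJ)/def2-SVP in the gas phase on the exo ortho path. Exo meta has a barrier of 18.2 kcal/mol in electronic energy above the separated molecules at ωB97M-V/def2-TZVP//B3LYP-D3(BJ)/def2-SVP in the gas phase on the exo meta path. The four barriers span a range of 1.9 kcal/mol between the lowest and the highest value of the barrier in electronic energy above the separated molecules at ωB97M-V/def2-TZVP//B3LYP-D3(BJ)/def2-SVP in the gas phase in the series.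

Pairwise, keeping endo fixed and changing the pairing of the ends: going from the endo ortho path to the endo meta path lowers the barrier in electronic energy above the separated molecules at ωB97M-V/def2-TZVP//B3LYP-D3(BJ)/def2-SVP in the gas phase by 1.9 kcal/mol, from 19.7 kcal/mol to 17.8 kcal/mol. Changing both descriptors at once, going from the exo ortho path to the endo meta path lowers the barrier in electronic energy above the separated molecules at ωB97M-V/def2-TZVP//B3LYP-D3(BJ)/def2-SVP in the gas phase by 1.3 kcal/mol, from 19.1 kcal/mol to 17.8 kcal/mol. Within the ortho pair, the barrier in electronic energy above the separated molecules at ωB97M-V/def2-TZVP//B3LYP-D3(BJ)/def2-SVP in the gas phase on the exo ortho path, 19.1 kcal/mol, and that on the endo ortho path, 19.7 kcal/mol, are about the same. Within the meta pair, the barrier in electronic energy above the separated molecules at ωB97M-V/def2-TZVP//B3LYP-D3(BJ)/def2-SVP in the gas phase of the endo meta path and that of the exo meta path lie 0.4 kcal/mol apart, which counts as about the same. For the verdict, the endo meta path and the exo meta path lie too close to name a winner.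

Side note on the geometry's own level, for the meta pair only. There the calculation gives a barrier of 10.1 kcal/mol in electronic energy above the separated molecules at B3LYP-D3(BJ)/def2-SVP in the gas phase on the endo meta path. The exo partner has a barrier of 10.6 kcal/mol in electronic energy above the separated molecules at B3LYP-D3(BJ)/def2-SVP in the gas phase on the exo meta path.

Next the product side. The reaction energies come out in rising order of the reaction energy in electronic energy between the separate, relaxed molecules of the two sides at ωB97M-V/def2-TZVP//B3LYP-D3(BJ)/def2-SVP in the gas phase: the exo meta path, -51.2 kcal/mol; the endo meta path, -50.1 kcal/mol; the exo ortho path, -47.5 kcal/mol; the endo ortho path, -45.2 kcal/mol. Does the reaction energy go along with the barrier here? Among the four paths, in every pair that differs in both, the lower barrier in electronic energy above the separated molecules at ωB97M-V/def2-TZVP//B3LYP-D3(BJ)/def2-SVP in the gas phase goes with the lower reaction energy between the separate, relaxed molecules of the two sides.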